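`C[CH2:4][OH:6].C[C@H](C(F)(F)F)[CH:8]=[O:3]`

C4 carries a methyl group, the hydroxyl oxygen O6 and the hydrogen H4, and H6 sits on O6. C8 is an aldehyde carbon, double-bonded to O3, and the carbon next to it bears a methyl group and a trifluoromethyl group. The reaction as drawn is `C[CH2:4][OH:6].C[C@H](C(F)(F)F)[CH:8]=[O:3]>>C[CH:4]=[O:6].C[C@H](C(F)(F)F)[CH2:8][OH:3]`. As drawn, from left to right, this step is an uncatalysed transfer of two hydrogens from an alcohol to a carbonyl group.

Which bonds have to change? H4 leaves C4 for C8, and H6 leaves O6 for O3. So H4-C8 and H6-O3 form, while H4-C4 and O6-H6 break. C4-O6 rises to a double bond and C8-O3 drops to a single bond.

What should this cost, and how should it run? The forecaster reasoned that moving H4 between two carbons with no metal or acid to assist would be costly. It expected the trifluoromethyl group to make C8 a better acceptor for H4 and to lower the barrier in part. It thought that the methyl group on C4 would help C4 release H4. The forecaster argued that H6 would move easily between the two oxygens and that the carbon-to-carbon move of H4 would be the bottleneck. H6-O3 should therefore change before H4-C4 along the path. That lag should give a path in two stages through a single saddle. The forecaster pictured H4 midway between C4 and C8 at that saddle, so the transition state should be central.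

Now to the calculation: what follows is electronic energy at B3LYP-D3(BJ)/def2-SVP in the gas phase, with each barrier counted from the complex of the two partners, wherever nothing else is named. The bond orders are of Wiberg's kind, in the IAO basis and the charges are IAO charges.

Where do H4 and H6 stand near the start of the stretch? 6% into the stretch of the path in which the bonds change, the electronic energy at B3LYP-D3(BJ)/def2-SVP in the gas phase stands at 13.4 kcal/mol above the complex of the two partners; H4-C8 is 1.82 Å long (bond order 0.07), H6-O3 is 1.67 Å long (0.09), H4-C4 is 1.11 Å long (0.86), O6-H6 is 0.98 Å long (0.78).

Where does the transition state lie? The transition state lies at 51% of the stretch of the path in which the bonds change. The blind forecast that the transition state would be central holds: at the transition state the four forming and breaking bonds stand, on average, at 48% of their change in bond order; under 40% counts as early and over 60% as late, so it is central; the per cent of the stretch measures something else, the place on the way. At the transition state, H4-C4 and H4-C8 are about equally far along, and H6-O3 and O6-H6 are about equally far along at the transition state.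

How high is the transition state? The calculation arrives at a barrier of 32.7 kcal/mol in electronic energy above the complex of the two partners at ωB97M-V/def2-TZVP//B3LYP-D3(BJ)/def2-SVP in the gas phase. The path itself carries a barrier of 28.5 kcal/mol in electronic energy above the complex of the two partners at B3LYP-D3(BJ)/def2-SVP in the gas phase. The blind forecast of 32.0 kcal/mol for the barrier in electronic energy above the complex of the two partners at B3LYP-D3(BJ)/def2-SVP in the gas phase was 3.5 kcal/mol too high.

Do the bonds change together or one after the other? The blind forecast that the path would run in two stages does not hold: along the path the bonds change in one stage. For the bonds at H4 and H6, H4-C4 reaches half of its change at 50% of the stretch of the path in which the bonds change, and H6-O3 reaches half of its change at 53% of that stretch. The blind forecast that H6-O3 would change before H4-C4 along the path stays open: the calculation does not settle it.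

What has become of H4-C4 and O6-H6 beyond the transition state? 75% into the stretch of the path in which the bonds change, the electronic energy at B3LYP-D3(BJ)/def2-SVP in the gas phase stands at 15.0 kcal/mol above the complex of the two partners; H4-C8 is 1.11 Å long (bond order 0.82), H6-O3 is 0.99 Å long (0.71), H4-C4 is 1.66 Å long (0.11), O6-H6 is 1.48 Å long (0.16).

At 75% of that stretch the path is not yet at its end: the energy there lies 18.8 kcal/mol above the minimum at the product end of the path. The step has a reaction energy that comes to -3.8 kcal/mol in electronic energy between the minima at the two ends of the path at B3LYP-D3(BJ)/def2-SVP in the gas phase.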